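The task is to follow the reaction `C[C:8]#[N+:6][N-:4]c1ccccc1.O=C(C(F)(F)F)[CH:5]=[CH2:7]>>C[C:8]1=[N:6][N:4](c2ccccc2)[CH2:7][C@@H:5]1C(=O)C(F)(F)F` along its path, from the reactant end to the product end, and to say how high its barrier stands and where its transition state lies. Two bonds have to be made, C8-C5 and N4-C7. In the drawing, C8-N6 goes from triple to double, and C5-C7 drops to a single bond. One partner is `C[C:8]#[N+:6][N-:4]c1ccccc1`: C8 carries the methyl group and is triply bonded to N6, which has the formal positive charge, while N4, next to N6, carries the phenyl group and the formal negative charge. The other partner is `O=C(C(F)(F)F)[CH:5]=[CH2:7]`: C5 and C7 are joined by the double bond, C5 carries the carbonyl group with its trifluoromethyl group, and C7 is the methylene end. So C8 ends up bonded to C5 and N4 ends up bonded to C7, and the two partners close a ring. The product `C[C:8]1=[N:6][N:4](c2ccccc2)[CH2:7][C@@H:5]1C(=O)C(F)(F)F` holds a five-membered ring. In that ring C8 keeps the methyl group, N4 keeps the phenyl group and C5 keeps the carbonyl group. The step drawn here, read from left to right, is a 1,3-dipolar cycloaddition of a nitrile imine to an alkene.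

For the path itself, unless something else is named, an energy here is an electronic energy at B3LYP-D3(BJ)/def2-SVP in the gas phase and a barrier is counted from the complex of the two partners. For the bonds, by bond order is meant the Wiberg bond order in the IAO basis. The atoms to watch are C8 with C5 on one side and N4 with C7 on the other. Once 3% of the stretch of the path in which the bonds change lies behind, the electronic energy at B3LYP-D3(BJ)/def2-SVP in the gas phase has come to 1.5 kcal/mol above the complex of the two partners; C8-C5 measures 2.75 Å (bond order 0.05), N4-C7 measures 2.46 Å (0.14).

How high does the path climb? The calculation gives a barrier that comes to 3.3 kcal/mol above the complex of the two partners, in electronic energy at B3LYP-D3(BJ)/def2-SVP in the gas phase. Beside it stands a barrier that comes to 4.5 kcal/mol above the complex of the two partners, in electronic energy at ωB97M-V/def2-TZVP//B3LYP-D3(BJ)/def2-SVP in the gas phase. Where on the stretch of the changing bonds does the transition state lie? The transition state comes at 31% of the stretch of the path in which the bonds change. Is that transition state early or late? Early or late is judged here by the bond orders: on average the two forming bonds have come 21% of their way at the transition state (early under 40%, late over 60%), which makes it early; the place on the way, in per cent of the stretch, is a second measure. The path runs in one stage.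

On the product side of the transition state, the same pairs of atoms, C8 with C5 and N4 with C7, come up again. Once 48% of the stretch of the path in which the bonds change lies behind, the electronic energy at B3LYP-D3(BJ)/def2-SVP in the gas phase has come to 1.0 kcal/mol above the complex of the two partners; C8-C5 measures 2.24 Å (bond order 0.34), N4-C7 measures 2.03 Å (0.49). At 48% of that stretch the path is not yet at its end: the energy there lies 51.1 kcal/mol above the minimum at the product end of the path. Over the whole path, the calculation finds a reaction energy that comes to -50.1 kcal/mol between the minima at the two ends of the path, in electronic energy at B3LYP-D3(BJ)/def2-SVP in the gas phase.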